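The question is how high the barrier of the step `C/[N:8]=[CH:6]\N[CH:5](C)[CH:4](C)[NH2:3]>>C[NH:8][CH:6]1N[CH:5]1C.[H]/[N:3]=[CH:4]\C` is and what its transition state looks like.

The forecaster could see the structures, the bonds that change, the level and the medium, and it could see no number of the calculation. The structures themselves say a good deal. The reactant is an open chain. N8 carries a methyl group and is double-bonded to C6. C6 carries one hydrogen and is joined to a nitrogen that has no label, and that nitrogen links it to C5. C5 carries a methyl group and is bonded to C4. C4 carries a methyl group and the amino nitrogen N3, and H3 is one of the two hydrogens on N3. The products are two molecules. In the first, C5, C6 and the unlabelled nitrogen make a three-membered ring, C5 keeps its methyl group, and C6 bears N8, which holds its methyl group and the former H3. In the second, N3 is double-bonded to C4, and C4 keeps its methyl group. Two bonds form, C5-C6 and N8-H3. Two bonds break, C5-C4 and N3-H3. C4-N3 rises to a double bond, and C6-N8 drops to a single bond. The reacting atoms form a ring of six atoms at the transition state: N8, C6, C5, C4, N3 and H3.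

The forecaster reasoned that a carbon-carbon single bond between two substituted carbons would be lost. It argued that the other changes would pay back little: one nitrogen-hydrogen bond would replace another, and one carbon-nitrogen double bond would replace another. The new carbon-carbon bond would sit inside a three-membered ring, and the forecaster thought that this ring would add to the cost. The forecaster concluded that the step should be clearly endothermic and that the transition state should be late. It expected the breaking bond to be well extended there and the forming bond to be fairly short already. The forecaster assumed that the gas phase would give the moving proton no assistance, and it thought that this would add to the barrier. The forecaster guessed one value for the barrier and one each for C5-C4 and C5-C6 at the transition state.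

The geometry comes next. Starting from a C5-C4 distance of 1.56 Å at the reactant end of the path, C5-C4 arrives at a C5-C4 distance of 2.49 Å at the transition state. The forecast of 2.15 Å for C5-C4 was 0.34 Å too short. On the way to a C5-C6 distance of 1.50 Å at the product end of the path, C5-C6 passes through a C5-C6 distance of 1.86 Å at the transition state. For this forming bond, the forecast of 2.02 Å for C5-C6 was 0.16 Å too long. Now the moving hydrogen. N3-H3 runs from an N3-H3 distance of 1.02 Å at the reactant end of the path to an N3-H3 distance of 1.22 Å at the transition state. Its partner N8-H3 runs from an N8-H3 distance of 1.36 Å to an N8-H3 distance of 1.02 Å at the product end of the path. Along the path N3-H3 and N8-H3 change together.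

The next question is how far each bond has come. Here bond orders are Wiberg bond orders in the IAO basis and charges are IAO charges, at B3LYP-D3(BJ)/def2-SVP. The optimised saddle point has a C5-C4 bond order of 0.27 at the transition state and a C5-C6 bond order of 0.46. Around the moving hydrogen stand an N3-H3 bond order of 0.52 and an N8-H3 bond order of 0.38. The two carbon-nitrogen bonds of the ring have a C4-N3 bond order of 1.51 and a C6-N8 bond order of 1.43. For N3 the calculation has a charge of -0.55 e on N3 at the reactant end of the path and a charge of -0.44 e on N3 at the transition state. On C5 the two values are a charge of 0.00 e on C5 at the reactant end of the path and a charge of -0.15 e on C5 at the transition state. C5-C4 has covered 71% of the way to its product bond order, and C5-C6 has covered 48% of the way to its product bond order. Around the hydrogen, N3-H3 has covered 47% of the way to its product bond order, and N8-H3 has covered 45% of the way to its product bond order. The four forming and breaking bonds have made 53% of their change in bond order on average. On where the saddle point lies along the path, the blind forecast that the transition state would be late does not hold: this is a central transition state. The path has a single stage.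

Last comes the energy. Unless something else is named, an energy here is an electronic energy at ωB97M-V/def2-TZVP on geometries from B3LYP-D3(BJ)/def2-SVP in the gas phase, and a barrier is counted from the minimum at the reactant end of the path. The step as a whole comes to a 40.9 kcal/mol reaction energy in electronic energy between the minima at the two ends of the path at ωB97M-V/def2-TZVP//B3LYP-D3(BJ)/def2-SVP in the gas phase. For the climb, on the geometries optimised at B3LYP-D3(BJ)/def2-SVP, the saddle point's and those of the minima on both sides, the barrier in electronic energy above the minimum at the reactant end of the path in the gas phase comes to 80.0 kcal/mol at B3LYP-D3(BJ)/def2-SVP, 84.9 kcal/mol at M06-2X/def2-TZVP and 86.9 kcal/mol at ωB97M-V/def2-TZVP. The blind forecast of 58.0 kcal/mol for the barrier in electronic energy above the minimum at the reactant end of the path at ωB97M-V/def2-TZVP//B3LYP-D3(BJ)/def2-SVP in the gas phase was 28.9 kcal/mol too low.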